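Before anything is claimed, look at what is drawn in `COC(=O)C[N+:4](=[CH2:7])[O-:1].Fc1ccccc1[C:3]#[CH:8]>>COC(=O)C[N:4]1[CH2:7][C:3](c2ccccc2F)=[CH:8][O:1]1`. The nitrone `COC(=O)C[N+:4](=[CH2:7])[O-:1]` has two hydrogens on C7 and no other substituent beyond N4. N4 carries a methylene arm that ends in a methyl ester. O1 bears the formal negative charge and N4 the positive one. The alkyne `Fc1ccccc1[C:3]#[CH:8]` has a hydrogen on C8 and a fluorophenyl ring on C3. So the two ends of the triple bond differ, and what has to be known is which of them meets which end of the nitrone.

Two pairings are possible. On the substituted carbon at carbon path, C7-C3 forms and O1-C8 forms, giving `COC(=O)C[N:4]1[CH2:7][C:3](c2ccccc2F)=[CH:8][O:1]1`. On the substituted carbon at oxygen path, C7-C8 forms and O1-C3 forms, giving `COC(=O)C[N:4]1[CH2:7][CH:8]=[C:3](c2ccccc2F)[O:1]1`. Each product is a five-membered ring in which N4 is bonded to O1. In both, C7-N4 drops to a single bond and C3-C8 drops to a double bond.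

What should one look for in these structures? The forecaster reasoned that the new bond to C3 would be the more demanding one. It argued that the bond to oxygen would be the longer one and the later to form. The forecaster expected that C3 would therefore sit best at that least developed bond, and that the small C7 would pair with the small C8. It thought that C7 approaching C3 would suffer from the fluorinated ring nearby and would lose conjugation with it. The forecaster judged that the ester on nitrogen would leave the direction unchanged. The forecaster expected that the substituted carbon at oxygen path would have the lower barrier, and it guessed a figure for the gap.

A yardstick has to be fixed now: unless something else is named, an energy here is an electronic energy at ωB97M-V/def2-TZVP on geometries from B3LYP-D3(BJ)/def2-SVP in the gas phase and a barrier is counted from the separated molecules. Two quantities are in question, the direction of the gap and its size. The blind forecast that the substituted carbon at oxygen path would have the lower barrier holds: the barrier in electronic energy above the separated molecules at ωB97M-V/def2-TZVP//B3LYP-D3(BJ)/def2-SVP in the gas phase on the substituted carbon at carbon path, 11.1 kcal/mol, is higher than that on the substituted carbon at oxygen path, 8.9 kcal/mol. The blind forecast of 2.0 kcal/mol for the gap by which the substituted carbon at oxygen path would lie below the other, both barriers taken in electronic energy above the separated molecules at ωB97M-V/def2-TZVP//B3LYP-D3(BJ)/def2-SVP in the gas phase, came out 0.2 kcal/mol too small, which counts as a hit.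

What does that mean for the fork? The substituted carbon at oxygen path is favoured over the substituted carbon at carbon path, of the paths computed. In numbers, the barrier in electronic energy above the separated molecules at ωB97M-V/def2-TZVP//B3LYP-D3(BJ)/def2-SVP in the gas phase of the substituted carbon at oxygen path lies 2.2 kcal/mol below that of the substituted carbon at carbon path.

What do the saddle points themselves look like? Bond orders enter here, and bond orders are Wiberg bond orders in the IAO basis, at B3LYP-D3(BJ)/def2-SVP. The optimised structures have C7-C3 at 2.27 Å and O1-C8 at 2.08 Å at the transition state of the substituted carbon at carbon path, and then C7-C8 at 2.18 Å and O1-C3 at 2.25 Å at the transition state of the substituted carbon at oxygen path. The guess that the bond to oxygen would be the longer one does not hold on the substituted carbon at carbon path, though it does on the other. Do the two new bonds of a path keep pace with each other? C7-C3 and O1-C8 are about equally far along at the transition state of the substituted carbon at carbon path. Setting the paths side by side, the synchronicity at the transition state of the substituted carbon at oxygen path, 0.84, is smaller than that at the transition state of the substituted carbon at carbon path, 0.99.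

How far have the forming bonds come on average? The mean share of their change in bond order that the two forming bonds have made at the transition state of the substituted carbon at carbon path, 30%, and that at the transition state of the substituted carbon at oxygen path, 29%, are about the same. As for the place on the path, the transition state is early in both paths.

What do the two products come to, measured from the starting pair? The reaction energy in electronic energy between the separate, relaxed molecules of the two sides at ωB97M-V/def2-TZVP//B3LYP-D3(BJ)/def2-SVP in the gas phase on the substituted carbon at oxygen path, -56.3 kcal/mol, is lower than that on the substituted carbon at carbon path, -55.1 kcal/mol.

One more question remains: what do the two barriers come to on the geometries' own level? The barrier in electronic energy above the separated molecules at B3LYP-D3(BJ)/def2-SVP in the gas phase on the substituted carbon at carbon path, 4.8 kcal/mol, is higher than that on the substituted carbon at oxygen path, 2.5 kcal/mol.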